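Two reactions lie on my desk, drawn as they stand: the first reaction is `[H]/N=[CH:5]/[NH:1][C:12](=C)[OH:11]>>[H]/N=[CH:5]/[OH:11].C=[C:12]=[NH:1]` and the second reaction is `C[C@H:9](CC(N)=O)[OH:8]>>C[C:9](CC(N)=O)=[O:8].[H][H]`. When the small enol with an imine on its nitrogen passes its oxygen across to the imine carbon, and when the hydroxy amide gives off dihydrogen to become a keto amide, which of the two has the higher barrier in electronic energy, and does that gap last through to the free energy?

Take the first reaction the way a chemist reads a drawing. The starting material `[H]/N=[CH:5]/[NH:1][C:12](=C)[OH:11]` is a short open chain with no ring anywhere. At one end stands an imine: a nitrogen with its hydrogen, double-bonded to C5. C5 carries a hydrogen of its own and a single bond to N1, the middle nitrogen of the chain, and N1 carries a hydrogen too. Those atoms make up an amidine unit. N1 runs on to C12, an enol carbon. C12 bears the hydroxyl oxygen O11 and a double bond to a terminal methylene group, which puts nitrogen and oxygen on the same carbon.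

Now the changes. C5-O11 forms, and that places the hydroxyl oxygen on the imine carbon. N1-C5 breaks, which cuts the amidine unit open. C12-O11 breaks, which takes the oxygen off the enol carbon. N1-C12 rises to a double bond. The product `[H]/N=[CH:5]/[OH:11]` has O11 on C5 with the imine intact, which makes it an imidic acid. The product `C=[C:12]=[NH:1]` is a ketenimine: the methylene carbon, C12 and N1 stand in a row joined by double bonds. Every hydrogen here stays on the atom that carried it at the start, the one on N1 and the one on O11 included. At the saddle point N1, C5, O11 and C12 make up a ring of four atoms.

The second reaction starts from `C[C@@H:9]([OH:8])CC(N)=O`, a four-carbon chain with a primary amide at one end. C9 is a stereocentre. It carries a methyl group, the hydrogen H9, the hydroxyl oxygen O8 and a methylene group that leads on to the amide. H8 is the hydroxyl hydrogen on O8. H9-H8 forms, C9-H9 breaks and O8-H8 breaks, and C9-O8 rises to a double bond. The product `C[C:9](=[O:8])CC(N)=O` is a keto amide with its ketone at C9, and the stereocentre is gone. The amide group comes through unchanged, and so do the methyl group and the methylene group. The pair H8 and H9 leaves as `[H][H]`, dihydrogen. At the saddle point C9, O8, H8 and H9 make up a ring of four atoms.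

The two drawings share a shape of change: in each, two bonds break, one new bond forms, and one bond gains double-bond character, all around a ring of four atoms. What stands in that ring is another matter. In the enol the ring runs through carbon, nitrogen, oxygen and carbon. In the hydroxy amide it runs through carbon, oxygen and two hydrogen atoms. Side by side, one or more of the bonds that form or break in the second reaction end at a hydrogen atom, in the first reaction none does; both start from one molecule and end as more than one; the two are paired because their electronic barriers lie within 5.0 kcal/mol, their heavy atoms within three, they share no molecule and are not of one class.

The level is ωB97M-V/def2-TZVP on geometries from B3LYP-D3(BJ)/def2-SVP in the gas phase throughout; each barrier is counted from the minimum at the reactant end of the path. A frequency calculation at B3LYP-D3(BJ)/def2-SVP gives the zero-point and thermal terms; the temperature is 298.15 K.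

The first reaction's barrier in kcal/mol: electronic energy 83.7; with zero-point energy 80.3; enthalpy 80.4; free energy (harmonic, 1 atm) 80.4; free energy (low modes after Grimme, 1 M) 80.4. For the second reaction, in kcal/mol: 85.5 in electronic energy, 79.8 with zero-point energy, 79.5 as an enthalpy, 80.0 as a free energy (harmonic, 1 atm), 79.9 as a free energy (low modes after Grimme, 1 M).

Moving the standard state from 1 atm to 1 M leaves both free-energy barriers as they are: in each reaction one species goes in and one saddle point comes out. Apart from the standard state, the last step moves the first reaction's barrier by 0.0 and the second's by -0.1 kcal/mol: the low modes' treatment after Grimme.

In electronic energy the second reaction's barrier is the higher by 1.8 kcal/mol; in free energy (low modes after Grimme, 1 M) the two lie within 1.0 kcal/mol of each other: the gap has closed to within that mark. Zero-point energy gives +2.3, the step to enthalpy +0.4, the step to free energy -0.5 and the last step +0.1 kcal/mol to the first reaction's barrier less the second's: in sum +2.3 kcal/mol, from -1.8 kcal/mol in electronic energy to +0.5 kcal/mol in free energy (low modes after Grimme, 1 M); a plus raises the first reaction's barrier against the second's. The largest of the four parts is that of zero-point energy; among pairs of this kind (a hydrogen at the changing bonds in one reaction alone; both from one molecule to more than one) chosen as this one is, computed alike, in which one step leads at all, it is that step in 81 of every 100. Adding zero-point energy moves the second reaction's barrier by -5.7 and the first reaction's by -3.4 kcal/mol: the second reaction's step is the lower.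

In the hydroxy amide, C9-H9 sits on the carbon that bears the hydroxyl group, between the methyl group and the methylene group that leads to the amide.

As drawn, the first reaction starts with six bonds to hydrogen, the second with nine. The first reaction has six modes above 2,500 cm-1 in the reactant and six at the saddle point; the second has nine and seven; in both the first count equals the number of bonds to hydrogen atoms; C9-H9 and O8-H8, the two bonds to hydrogen that break in the second reaction, stand beside two such modes that are missing at its saddle point; the first reaction has no bond to hydrogen that breaks and keeps every such mode. The modes above 2,500 cm-1 move the first reaction's barrier by +0.6 and the second's by -9.8 kcal/mol: the second reaction's part is the lower; all other modes together move the first's by -4.0 and the second's by +4.1 kcal/mol. As in 82 of 100 pairs of this kind, the reaction with a hydrogen among the atoms whose bonds form or break has the lower zero-point step; this share is counted over all pairs of the kind, and asks only which zero-point step is the lower. The modes above 2,500 cm-1 are the stretches of the bonds to hydrogen; in the second reaction the two bonds to hydrogen that break have no such stretch at the saddle point, and these stretches' zero-point energy comes off the barrier; of the gap of 10.4 kcal/mol that the modes above 2,500 cm-1 put between the two zero-point steps, all other modes together close 8.1 kcal/mol again.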